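Bonds to make and break, by atom label, read off this drawing: `NC(=O)[c:2]1o[n:1][c:7](O)[cH:9]1>>NC(=O)[C:2]12O[N:1]1[C:7](O)=[CH:9]2`. The steps of one class all share one pattern of changing bonds between the same elements; in this step a carbon-nitrogen bond forms, an aromatic carbon-carbon bond becomes a double bond, an aromatic carbon-carbon bond becomes a single bond, an aromatic carbon-nitrogen bond becomes a single bond, an aromatic carbon-oxygen bond becomes a single bond and an aromatic nitrogen-oxygen bond becomes a single bond; the members are steps that start from one molecule, taken from two public data sets and computed anew. In the steps of one class the same bonds change and the same ones share an atom; the members have at most 10 non-hydrogen atoms.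

The reactant is one molecule with a single five-membered aromatic ring, which runs C2, the ring oxygen, N1, C7, C9 and back to C2. C2 carries the primary amide group through its carbonyl carbon, C7 carries a hydroxyl group, C9 carries one hydrogen, and N1 has only its two ring neighbours. Written with localised bonds, the ring has C2-C9 and C7-N1 as its double bonds and C7-C9 as a single bond. The one bond to make is C2-N1, across the ring, between the two atoms that the ring oxygen links. C2-C9 drops to a single bond, C7-N1 drops to a single bond, and C7-C9 rises to a double bond.

The product is bicyclic. The new C2-N1 bond is shared by a three-membered ring of C2, the oxygen and N1 and a four-membered ring of C2, C9, C7 and N1. C2 now bears four single bonds, N1 bears three, and the hydroxyl group stands on the new double bond, at C7.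

On geometries from B3LYP-D3(BJ)/def2-SVP throughout: electronic energies in the gas phase, with barriers from the minimum at the reactant end of the path. At B3LYP/def2-SVP this step's barrier is 95.9 kcal/mol, at B3LYP-D3(BJ)/def2-SVP 96.1 kcal/mol: a move by +0.2 kcal/mol. Its class, 33 steps computed alike, has a median of +0.4 kcal/mol for that change, with eight of ten from 0.0 kcal/mol to +0.7 kcal/mol: this step lies inside that span. The class's median move is small, +0.4 kcal/mol, so it is the allowance that counts; take the barrier at B3LYP/def2-SVP of a next step computed alike and add the median of its class; the barrier at B3LYP-D3(BJ)/def2-SVP should lie within 0.4 kcal/mol of that: of the steps counted, eight of ten or more bear that out. This step itself: 95.9 kcal/mol at B3LYP/def2-SVP against 96.1 kcal/mol at B3LYP-D3(BJ)/def2-SVP, 0.2 kcal/mol apart; with the median added 96.3 kcal/mol, 0.2 kcal/mol apart: within the allowance. This step belongs to the 33 steps counted.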